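`Cl[C:9]#[N+:8][O-:5].C[C:2](C)=[N:4]C(F)(F)F`

Chlorine on C9, two methyl groups on C2, a trifluoromethyl group on N4: those are the substituents at the reacting atoms, and the reaction as drawn is `Cl[C:9]#[N+:8][O-:5].C[C:2](C)=[N:4]C(F)(F)F>>C[C:2]1(C)[O:5][N:8]=[C:9](Cl)[N:4]1C(F)(F)F`. The step drawn here, read from left to right, is a 1,3-dipolar cycloaddition of a nitrile oxide to an imine. On the left stands the nitrile oxide `[O-:5][N+:8]#[C:9]Cl`, whose reacting chain runs C9, N8, O5, with a formal positive charge on N8 and a formal negative charge on O5. Its partner, the imine `C[C:2](C)=[N:4]C(F)(F)F`, brings the double bond C2-N4. On the right stands `C[C:2]1(C)[O:5][N:8]=[C:9](Cl)[N:4]1C(F)(F)F`, one molecule with no formal charges, built on a five-membered ring of C2, O5, N8, C9 and N4. Two bonds form: C9-N4 joins the nitrile carbon to the imine nitrogen, and O5-C2 joins the oxide oxygen to the imine carbon. C9-N8, a triple bond on the left, is a double bond in the product, and N4-C2 drops to a single bond. Counting bonded neighbours, C2 has three on the left and four on the right, C9 and N4 each have two on the left and three on the right, and O5 has one on the left and two on the right.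

Both reaction energies are differences between the separate, relaxed molecules of the two sides, product side less reactant side; throughout this class two molecules become one; the level is B3LYP-D3(BJ)/def2-SVP in the gas phase, for geometries and harmonic frequencies too; 298.15 K, every species an ideal gas at 1 atm. This step's reaction energy is -46.4 kcal/mol in electronic energy and -27.3 kcal/mol in free energy: a correction of +19.1 kcal/mol. Two molecules end as one, so free motion has turned into vibration: the entropy term alone comes to +17.2 kcal/mol; the remaining +1.9 kcal/mol of the correction comes from zero-point energy and thermal enthalpy. Class aside, over 22,021 computed steps in which two molecules become one, none larger than 28 non-hydrogen atoms, the corrections have their median at +18.1 kcal/mol; +16.1 kcal/mol to +19.7 kcal/mol holds four in five; so a step of no known class is estimated by its electronic reaction energy plus 18.1 kcal/mol, with 2.0 kcal/mol as the margin. That margin comes from the classes counted, most of them cycloadditions, and does not hold for every class: many steps that join two molecules add only about 15 kcal/mol. In this one class 74 steps are counted: median correction +17.5 kcal/mol, four fifths of them between +16.3 kcal/mol and +18.8 kcal/mol; this step's own correction lies over that range. On a further step of the class the estimate of the reaction energy in free energy is its electronic reaction energy plus 17.5 kcal/mol, give or take 1.3 kcal/mol, as far as that range reaches from the median; the two margins come from how far the corrections scatter; the error of the level itself is in neither. For this step the coarser estimate is -28.3 kcal/mol, the computed value -27.3 kcal/mol: 1.0 kcal/mol away, inside the coarser rule's margin of 2.0 kcal/mol. By the class's rule the estimate is -46.4 kcal/mol plus 17.5 kcal/mol, or -28.9 kcal/mol: a gap of 1.6 kcal/mol to the computed -27.3 kcal/mol, outside that rule's margin of 1.3 kcal/mol; of the two the rule by the count of molecules lands nearer.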